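Look at what sits on and next to the reacting atoms in the reaction as drawn: `C[Si](C)(C)[C:3](/[CH:8]=[CH:5]\[CH:11]=[CH:6]/[CH3:7])=[CH:9]\Cl>>C[Si](C)(C)/[C:3](=[CH:8]/[CH:5]=[CH:11]\[CH:6]=[CH2:7])[CH2:9]Cl`. At one end of the chain, C9 carries a chlorine atom and one hydrogen, and its neighbour C3 carries the trimethylsilyl group. At the other end, C7 is a methyl carbon, and H7 is one of its three hydrogens. The step drawn here, read from left to right, is a [1,7]-sigmatropic hydrogen shift.

What is the reactant, then? You have an open chain of seven carbons, running C9, C3, C8, C5, C11, C6, C7. Three double bonds stand along it, at C3-C9, C5-C8 and C6-C11, with single bonds between them. The four carbons C8, C5, C11 and C6 each bear one hydrogen and no other group.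

Which bonds must change? H7-C7 breaks and H7-C9 forms, so the hydrogen passes from the methyl end of the chain to the end that bears the chlorine. Now walk along the chain from C9. C3-C9 drops to a single bond, C8-C3 rises to a double bond, C5-C8 drops to a single bond, C11-C5 rises to a double bond, C6-C11 drops to a single bond, and C7-C6 rises to a double bond. The trimethylsilyl group stays on C3 and the chlorine stays on C9.

And what is new in the product, `[CH2:7]=[CH:6]/[CH:11]=[CH:5]\[CH:8]=[C:3](/[CH2:9]Cl)[Si](C)(C)C`? C9 now bears two hydrogens beside its chlorine, as a chloromethyl group on C3, and C7 has become a methylene end.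

Electronic energies in the gas phase, barriers from the reactant at its lowest located minimum; both levels on geometries from B3LYP-D3(BJ)/def2-SVP. +2.3 kcal/mol: by so much this step's barrier moves from B3LYP-D3(BJ)/def2-SVP, 21.1 kcal/mol, to B3LYP-D3(BJ)/def2-TZVP, 23.4 kcal/mol. The 151 steps of its class computed alike show +2.1 kcal/mol in the median for that change, eight of ten between +1.8 kcal/mol and +2.7 kcal/mol: this step lies inside that span. The barrier at B3LYP-D3(BJ)/def2-SVP with the class's median added came within 0.6 kcal/mol of the barrier at B3LYP-D3(BJ)/def2-TZVP in eight of ten or more of these steps: allow for as much on a next step of the class. For this step the sum is 23.2 kcal/mol and the barrier at B3LYP-D3(BJ)/def2-TZVP 23.4 kcal/mol: 0.2 kcal/mol apart, within the allowance.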